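Can a calculation say which carbon of the vinyl group in `C=Cc1cccnc1` ends up bonded to the oxygen of `CC#[N+][O-]`? Start with what the drawings settle. In `C[C:9]#[N+:6][O-:5]` a chain runs from C9 through N6 to O5, with a methyl group on C9 and formal charges on N6 and O5. In `c1cncc([CH:2]=[CH2:1])c1` C2 carries the pyridine ring and C1 is the methylene end of the vinyl group. C9 and O5 are the ends that take up new bonds, and there are exactly two ways to pair them with these two alkene carbons.

The substituted carbon at carbon path pairs C9 with the ring-bearing carbon: C9-C2 forms, O5-C1 forms, and the step is `C[C:9]#[N+:6][O-:5].c1cncc([CH:2]=[CH2:1])c1>>C[C:9]1=[N:6][O:5][CH2:1][C@H:2]1c1cccnc1`. Its product, `C[C:9]1=[N:6][O:5][CH2:1][C@H:2]1c1cccnc1`, has the pyridine ring on the carbon next to C9. The substituted carbon at oxygen path makes the opposite pairing: C9-C1 forms, O5-C2 forms, and the product `C[C:9]1=[N:6][O:5][C@H:2](c2cccnc2)[CH2:1]1` has the pyridine ring on the carbon next to O5. Each product holds a ring of five atoms, made up of C9, N6, O5, C1 and C2, and on each path C2-C1 drops to a single bond and C9-N6 drops from a triple to a double bond. The same atoms end up in the ring, so the placing of the pyridine ring is what tells the products apart.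

Before any answer, a sceptic wants to know three things. How far has each new bond come at its transition state? What height does each path reach from a shared zero? And how evenly does each pair of bonds move? Drawings answer none of these.

At each transition state the reacting atoms form a ring of five atoms. How far a bond has come needs a measure, and here the bond orders are of Wiberg's kind, in the IAO basis, at B3LYP-D3(BJ)/def2-SVP. Take the pairing of C9 with C2. C9-C2 has covered 31% of the way to its product bond order at the transition state of the substituted carbon at carbon path, and O5-C1 has covered 29% of the way to its product bond order. On average the two forming bonds stand at 30% of their change in bond order. Now the other pairing, C9 with C1. C9-C1 has covered 32% of the way to its product bond order at the transition state of the substituted carbon at oxygen path, and O5-C2 has covered 19% of the way to its product bond order. On average the two forming bonds stand at 25% of their change in bond order.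

Shares of bond order are still silent on height. A height needs its zero and its method stated: what follows is electronic energy at ωB97M-V/def2-TZVP on geometries from B3LYP-D3(BJ)/def2-SVP in the gas phase wherever nothing else is named, with each barrier counted from the separated molecules. The two transition states can now be set against that zero. The barrier in electronic energy above the separated molecules at ωB97M-V/def2-TZVP//B3LYP-D3(BJ)/def2-SVP in the gas phase on the substituted carbon at carbon path, 12.6 kcal/mol, and that on the substituted carbon at oxygen path, 12.9 kcal/mol, are about the same. Is the gap between those two figures large enough to separate the paths? The barrier in electronic energy above the separated molecules at ωB97M-V/def2-TZVP//B3LYP-D3(BJ)/def2-SVP in the gas phase of the substituted carbon at oxygen path and that of the substituted carbon at carbon path lie 0.3 kcal/mol apart, which counts as about the same. On the opening question, then, the substituted carbon at carbon path and the substituted carbon at oxygen path lie too close to name a winner.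

A sceptic still asks what differs at the two saddle points, one question at a time. Has one transition state travelled further along its way? The mean share of their change in bond order that the two forming bonds have made at the transition state of the substituted carbon at carbon path, 30%, and that at the transition state of the substituted carbon at oxygen path, 25%, are about the same. Where do they stand on their paths? The transition state is early in both paths. Do the two new bonds of a path advance evenly? The synchronicity at the transition state of the substituted carbon at oxygen path, 0.75, is smaller than that at the transition state of the substituted carbon at carbon path, 0.97. Within the substituted carbon at carbon path, how do C9-C2 and O5-C1 stand against each other? At the transition state of the substituted carbon at carbon path, C9-C2 and O5-C1 are about equally far along.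

What of the products themselves, once the ring is made? The reaction energy in electronic energy between the separate, relaxed molecules of the two sides at ωB97M-V/def2-TZVP//B3LYP-D3(BJ)/def2-SVP in the gas phase on the substituted carbon at oxygen path, -48.3 kcal/mol, is lower than that on the substituted carbon at carbon path, -47.1 kcal/mol. Last, what do the same two structures give at the level of their own geometries? The barrier in electronic energy above the separated molecules at B3LYP-D3(BJ)/def2-SVP in the gas phase on the substituted carbon at carbon path, 9.0 kcal/mol, and that on the substituted carbon at oxygen path, 8.0 kcal/mol, are about the same.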